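Two groups flank the reacting atoms of the step drawn as `Fc1ccccc1[C:1]([CH:10]=[C:2]=[O:9])=[O:4].C[CH:5]=[O:3]>>C[C@H:5]1[O:4][C:1](c2ccccc2F)=[CH:10][C:2](=[O:9])[O:3]1`: an aryl ring with a fluorine on the carbon next to its point of attachment stands on C1, and a methyl group stands on C5. As drawn, from left to right, this step is a [4+2] cycloaddition of an alpha-oxoketene with a carbonyl compound to a 1,3-dioxin-4-one.

The left side holds two molecules. In `[O:9]=[C:2]=[CH:10][C:1](=[O:4])c1ccccc1F`, C1 is a ketone carbon, double-bonded to O4 and joined to the aryl ring and to C10; C10 bears one hydrogen and is double-bonded to C2, which is in turn double-bonded to O9 at the ketene end of the molecule. The partner `C[CH:5]=[O:3]` is acetaldehyde, with C5 double-bonded to O3 and bearing one hydrogen beside the methyl group. The right side holds one molecule, `C[C@@H:5]1[O:3][C:2](=[O:9])[CH:10]=[C:1](c2ccccc2F)[O:4]1`, in which O4, C1, C10, C2, O3 and C5 make a ring of six atoms. Two bonds form: O4-C5 joins the ketone oxygen to the aldehyde carbon, and C2-O3 joins the ketene carbon to the aldehyde oxygen. No connection between atoms is lost. Among the drawn double bonds, O4-C1 drops to a single bond, C10-C2 drops to a single bond and C5-O3 drops to a single bond, while C1-C10 rises to a double bond. In the product, C5 bears the methyl group, one hydrogen and the ring oxygens O3 and O4, and it is a stereocentre drawn with one configuration. C2 is now a carbonyl carbon with O9 outside the ring and O3 inside it.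

By reaction energy is meant the difference between the separate, relaxed molecules of the two sides; the comparison is of electronic energies in the gas phase; only the level of the energy changes: the geometries are those of B3LYP-D3(BJ)/def2-SVP. This step's reaction energy reads -34.6 kcal/mol at M06-2X/def2-TZVP and -32.2 kcal/mol at ωB97M-V/def2-TZVP, a shift of +2.4 kcal/mol. Over 473 counted steps of this class, the same change of level shifts the reaction energy by +1.9 kcal/mol in the median, by +1.2 kcal/mol to +2.5 kcal/mol in eight of ten; among those counted, this step lies inside that span. On a further step of the class, the reaction energy at ωB97M-V/def2-TZVP is estimated as the one at M06-2X/def2-TZVP plus 1.9 kcal/mol; the margin is 0.7 kcal/mol, that span's farthest reach from its median; the margin is on the shift between the two levels alone, not on how accurate either level is. Worked on this step, -34.6 kcal/mol plus 1.9 kcal/mol makes -32.7 kcal/mol; at ωB97M-V/def2-TZVP the calculation gives -32.2 kcal/mol; the difference, 0.5 kcal/mol, is inside the margin.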